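`COc1ccc([N:3]=[N+:1]=[N-:4])cc1.O=[N+]([O-])[CH:6]=[CH2:5]`

Notes to self on what "the barrier" of this one saddle point means. Start with the drawing. The azide is a chain of three nitrogens: N3 carries the aryl ring, which has a methoxy group para to it, N1 in the middle has a formal positive charge, and the terminal N4 has a formal negative charge. The alkene has two carbons: C6 bears the nitro group and C5 is a methylene end. The reaction as drawn is `COc1ccc([N:3]=[N+:1]=[N-:4])cc1.O=[N+]([O-])[CH:6]=[CH2:5]>>COc1ccc([N:3]2[N:1]=[N:4][C@@H:6]([N+](=O)[O-])[CH2:5]2)cc1`.

Reading across the arrow, two bonds form, N3-C5 and N4-C6, and C5-C6 and N1-N3 each drop to a single bond. The product holds a five-membered ring made of three nitrogens and two carbons. The aryl ring stays on N3 and the nitro group stays on C6. As drawn, from left to right, this step is a 1,3-dipolar cycloaddition of an azide to an alkene.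

What is open? How high is the barrier of this step? From what starting point is that height counted, and how far does the number move when the starting point moves? With the geometries kept, how far does it move from one level of theory to another?

One convention for these notes: unless something else is named, an energy here is an electronic energy at ωB97M-V/def2-TZVP on geometries from B3LYP-D3(BJ)/def2-SVP in the gas phase and a barrier is counted from the separated molecules. On that footing the saddle point has a 13.8 kcal/mol barrier in electronic energy above the separated molecules at ωB97M-V/def2-TZVP//B3LYP-D3(BJ)/def2-SVP in the gas phase.

Two partners offer a second starting point, though, and from there the same saddle point has an 18.9 kcal/mol barrier in electronic energy above the complex of the two partners at ωB97M-V/def2-TZVP//B3LYP-D3(BJ)/def2-SVP in the gas phase. How far apart do the two zeros lie on the geometry's own footing? Counted from the complex of the two partners the barrier in electronic energy at B3LYP-D3(BJ)/def2-SVP in the gas phase is 6.9 kcal/mol higher than counted from the separated molecules. The depth of the complex is no sharp number here: in a double-zeta basis close partners borrow each other's basis functions, and that lowers both the complex and the transition state by a few kcal/mol against the separated molecules.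

Now go back to the separated molecules as zero, keep the geometries and swap the level. On the geometries optimised at B3LYP-D3(BJ)/def2-SVP, the saddle point's and those of the minima on both sides, the barrier in electronic energy above the separated molecules in the gas phase comes to 9.2 kcal/mol at B3LYP-D3(BJ)/def2-SVP, 12.3 kcal/mol at M06-2X/6-311+G(d,p), 10.9 kcal/mol at M06-2X/6-31G(d), 11.6 kcal/mol at PBE0-D3(BJ)/def2-TZVP and 13.8 kcal/mol at ωB97M-V/def2-TZVP. Three of these can also be read as shifts. Take the pair that shares a functional. With B3LYP-D3(BJ)/def2-SVP as the reference, M06-2X/6-31G(d)//B3LYP-D3(BJ)/def2-SVP gives a barrier, counted from the separated molecules, that is 1.7 kcal/mol higher, in electronic energy in the gas phase. With B3LYP-D3(BJ)/def2-SVP as the reference, M06-2X/6-311+G(d,p)//B3LYP-D3(BJ)/def2-SVP gives a barrier, counted from the separated molecules, that is 3.1 kcal/mol higher, in electronic energy in the gas phase. The third shift belongs to a different functional: with B3LYP-D3(BJ)/def2-SVP as the reference, PBE0-D3(BJ)/def2-TZVP//B3LYP-D3(BJ)/def2-SVP gives a barrier, counted from the separated molecules, that is 2.4 kcal/mol higher, in electronic energy in the gas phase.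

Where does the step lead? The path ends at the ring drawn on the right. The step shows a -24.1 kcal/mol reaction energy in electronic energy between the minima at the two ends of the path at ωB97M-V/def2-TZVP//B3LYP-D3(BJ)/def2-SVP in the gas phase. The calculation finds a -19.8 kcal/mol reaction energy in electronic energy between the minima at the two ends of the path at B3LYP-D3(BJ)/def2-SVP in the gas phase.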